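The bonds to be made and broken in this step come straight off the labels of `[H]/[N:5]=[C:3](/CC)O[CH:9](C)[CH2:6][NH2:4]>>CC[C:3]1([NH2:5])O[CH:9]1C.[NH:4]=[CH2:6]`: C9-C3 and N5-H4 form, C9-C6 and N4-H4 break. Steps of two public data sets, computed anew, with the same pattern of forming, breaking and order-changing bonds between the same elements make up its class.

What are you looking at on the left? One molecule, an imidate. C3 carries an ethyl group, a double bond to N5 and a single bond to the oxygen, and N5 bears one hydrogen of its own. From that oxygen the chain runs on to C9, which carries a methyl group and a hydrogen, and from C9 to C6, a methylene carbon. C6 is joined to N4, an amino nitrogen with two hydrogens, and H4 is one of those two.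

Now follow H4. It leaves N4 and ends on N5: N4-H4 breaks and N5-H4 forms. What happens to the neighbours of the two nitrogens? C3-N5 drops to a single bond, and C6-N4 rises to a double bond. C9-C6 breaks, and the chain comes apart there, while C9 gains its new bond to C3, C9-C3. Count the atoms that take part at the saddle point: C3, N5, H4, N4, C6 and C9 make up a ring of six atoms there.

What comes out? Two molecules, where one went in. One is methanimine, with C6 as a methylene end and N4 bearing one hydrogen. The other holds a new three-membered ring of C3, C9 and the oxygen, an oxirane, and C3 in it now bears an amino group beside its ethyl group.

Both barriers are electronic energies in the gas phase, counted from the minimum at the reactant end of the path, on geometries from B3LYP-D3(BJ)/def2-SVP. This step's barrier is 72.1 kcal/mol at B3LYP/def2-SVP and 69.7 kcal/mol at B3LYP-D3(BJ)/def2-SVP: it moves by -2.4 kcal/mol. For that change the class's median is -0.8 kcal/mol over 42 steps computed alike; eight of ten lie between -2.1 kcal/mol and +0.1 kcal/mol; this step lies under the lower end of that span. A next step of this class computed alike: its barrier at B3LYP/def2-SVP plus the class's median, give or take 1.3 kcal/mol, is what to expect at B3LYP-D3(BJ)/def2-SVP: it held in eight of ten or more of these steps. This step's own sum, 71.3 kcal/mol, misses its barrier at B3LYP-D3(BJ)/def2-SVP by 1.6 kcal/mol: more than the allowance; with nothing added the two barriers lie 2.4 kcal/mol apart; this step is one of the 42 steps counted.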